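`CO[C:1](=O)[CH-:2]S(C)(=O)=O.N[C:4](=O)[CH:9]=[CH2:3]`

One bond has to be made, C2-C3, and none has to be broken. The reaction as drawn is `CO[C:1](=O)[CH-:2]S(C)(=O)=O.N[C:4](=O)[CH:9]=[CH2:3]>>CO[C:1](=O)[C@@H:2](S(C)(=O)=O)[CH2:3]/[CH:9]=[C:4](\N)[O-]`. As drawn, from left to right, this step is a conjugate addition to an unsaturated carbonyl compound.

A sceptic checks the drawing atom by atom. Every atom of both reactants reappears in the product, and the net charge of minus one is the same on both sides. On the left, C2 carries the formal negative charge; it holds one hydrogen and stands between the ester carbon C1 and the sulfonyl group. On the other partner, C3 is the methylene end of the carbon-carbon double bond, C9 is its inner carbon, and C4 is the amide carbon. On the right, C2 keeps its hydrogen, its ester group and its sulfonyl group, and C3 is its new neighbour. C3 keeps its two hydrogens, and C9 keeps its one. C3-C9 drops to a single bond. C9-C4 rises to a double bond. The carbon-oxygen double bond at C4 is drawn single, and the formal negative charge now stands on that oxygen. The amide nitrogen stays on C4. C1-C2 is drawn single on both sides.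

Terms come next: the level is B3LYP-D3(BJ)/ma-def2-SVP (with p functions on hydrogen) in a conductor-like polarizable continuum model of dimethyl sulfoxide and the energies are given in electronic energy, unless something else is named; a barrier is counted from the complex of the two partners; the geometries were optimised in that medium too. For the bonds, by bond order is meant the Wiberg bond order in the IAO basis, by charge the IAO charge. The path runs in one stage.

Now follow that path from the reactant end, with the eye on C2 and C3. 1% into the stretch of the path in which the bonds change, the electronic energy at B3LYP-D3(BJ)/ma-def2-SVP (with p functions on hydrogen) in a conductor-like polarizable continuum model of dimethyl sulfoxide stands at 5.3 kcal/mol above the complex of the two partners; C2-C3 is 2.75 Å long (bond order 0.05). How long is C2-C3 further along? 51% into that stretch the energy stands at 13.2 kcal/mol; C2-C3 is 2.15 Å long (bond order 0.36). The point at 51% of that stretch is not the path's end: its energy stands 8.8 kcal/mol above the minimum at the product end of the path. The step carries a 4.4 kcal/mol reaction energy in electronic energy between the minima at the two ends of the path at B3LYP-D3(BJ)/ma-def2-SVP (with p functions on hydrogen) in a conductor-like polarizable continuum model of dimethyl sulfoxide.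

At which point of the stretch is C2-C3 half changed? C2-C3 is half changed at 60% of the stretch of the path in which the bonds change. Where does the transition state lie? The transition state comes at 62% of that stretch. How high does it stand above the two partners? The calculation finds a barrier of 14.1 kcal/mol in electronic energy above the complex of the two partners at B3LYP-D3(BJ)/ma-def2-SVP (with p functions on hydrogen) in a conductor-like polarizable continuum model of dimethyl sulfoxide. Beside it stands a barrier of 17.7 kcal/mol in electronic energy above the complex of the two partners at ωB97M-V/def2-TZVP//B3LYP-D3(BJ)/ma-def2-SVP (with p functions on hydrogen) in a conductor-like polarizable continuum model of dimethyl sulfoxide. How far has the bond change come at that transition state? Judged by how far the bond change has come at the transition state, 55% (under 40% early, over 60% late), the transition state is central; the per cent of the stretch says where it lies on the way, which is another measure.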